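Start with the groups in `C/[N:2]=[C:8](\C1CC1)[N-:5][N+:6]#[C:7]c1cccc(Cl)c1>>C[n:2]1[c:8](C2CC2)[n:5][n:6][c:7]1-c1cccc(Cl)c1`: N2 carries a methyl group, C8 a cyclopropyl group, and C7 a phenyl ring with a chlorine in the meta position.

As drawn, from left to right, this step is a ring closure of an N-imidoyl nitrile imine to a 4H-1,2,4-triazole.

The reactant is an open chain of five atoms running N2, C8, N5, N6, C7, with those groups hanging off it. N2 is the imine nitrogen, doubly bonded to C8, and its other neighbour is the methyl carbon. C8 is singly bonded to N5, and N5 carries the formal negative charge. N5 is singly bonded to N6, which carries the formal positive charge and is triply bonded to C7. C7 is bonded to N6 and to the aryl ring and to nothing else. The chain ends are N2 and C7, and the new bond joins exactly these two: C7-N2 forms. Along the chain the drawn bonds shift with it. C8-N2 drops to a single bond. N5-C8 rises to a double bond. C7-N6, triple in the reactant, is a double bond in the product when its ring is written with localised bonds. New in the product is the five-membered triazole ring, closed by C7-N2: N2 now bears the methyl group, C8 and C7, C7 now bears N2, N6 and the aryl ring, and the two formal charges are gone.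

Counted from the reactant at its lowest located minimum: electronic energies, gas phase, geometries from B3LYP-D3(BJ)/def2-SVP throughout.

5.6 kcal/mol at B3LYP/def2-SVP, 4.1 kcal/mol at B3LYP-D3(BJ)/def2-SVP: this step's barrier moves by -1.5 kcal/mol between the two.

In its class, 65 steps computed alike, the same change comes to -1.5 kcal/mol in the median and to between -1.7 kcal/mol and -1.1 kcal/mol in eight of ten: this step lies inside that span.

On a next step computed alike the B3LYP/def2-SVP barrier and the class's median together estimate the barrier that B3LYP-D3(BJ)/def2-SVP would give, allowance 0.4 kcal/mol: the sum lay that near in eight of ten or more of the steps counted.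

Before anything is added, this step's two barriers stand 1.5 kcal/mol apart; the median puts the sum at 4.1 kcal/mol, a distance of 0.0 kcal/mol: within the allowance.

This step is not among the 65 steps counted.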